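Start with the bonds that change in this step: `[CoH:5]<-1(<-[CH:4](=[CH2:1]1)CSC1C(=O)C=C(C(=O)C=1)NC[C@@H](C)O)(<-[C-]#[O+])(<-[P:3](C)(C)C)<-[C-]#[O+]>>[Co:5](<-[P:3](C)(C)C)(<-[C-]#[O+])(<-[C-]#[O+])[C@@H:4]([CH3:1])CSC1=CC(C(NC[C@H](O)C)=CC1=O)=O`. C1-H5 forms while Co5-H5 and Co5-C1 turn into an agostic contact. The drawing shows an insertion of an alkene into a cobalt-hydrogen bond that gives the branched alkyl. An arrow shows a ligand atom that lends electrons to the metal, and neighbouring carbons with arrows are held side-on as one unit. At the start Co5 bears trimethylphosphine and two carbon monoxide ligands. On the alkene, C4 carries the sulfur-linked arm that ends in a quinone. The neural network potential OrbMol v2 supplied geometries and energies; OrbMol v2 approximates ωB97M-V/def2-TZVPD, and a small network taught at this level on similar steps corrected geometries and energies alike. The complex was computed as a singlet throughout.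

The forecaster was given the drawing, the kind of step, the method and a note on the starting form, but no number. The forecaster read the start as an electron-saturated cobalt hydride, with H5 opposite the phosphine and the alkene lying in the plane of the carbonyls. It reasoned that the alkene had to turn before H5 could reach C1, and it counted this rotation, which costs back-donation from the metal, as part of the barrier. It judged that the strong donor opposite H5 made the hydrogen more hydridic and eased its transfer, while the carbonyls kept the metal fairly electron-poor and held the alkene only moderately, which suggested a modest barrier. It expected the sulfur-linked quinone arm to end up on the carbon held by cobalt, adding some crowding near the phosphine and carbonyls. It reasoned that the product, an unsaturated alkyl partly rescued by a hydrogen of the new methyl group leaning back toward the metal or by weak contact with the sulfur, gained a carbon-hydrogen and a metal-carbon bond but lost the alkene's hold and the metal-hydrogen bond, and with the strain of the secondary alkyl it judged the step about thermoneutral, perhaps slightly uphill. It pictured the saddle point as somewhat early and tight, with Co5-H5 stretched only slightly and C1-H5 still long.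

Gas-phase electronic energy is meant, counted from the starting minimum. The step carries a 12.8 kcal/mol barrier. The path was traced from a single initial conformer. The forecast of 12.0 kcal/mol for the barrier ended up 0.8 kcal/mol too low. The end lies 5.5 kcal/mol above the start, and the end faces a return barrier of 7.3 kcal/mol. On the end minus the start the forecaster named 2.0 kcal/mol, which is 3.5 kcal/mol too low. The electronic energies include no zero-point energy, while a hydrogen moves in this step. One arrangement of the ligands was computed, and no other reactive group of the molecule was tried.

Now the geometry. C1-H5 is 1.61 Å at the saddle point and 1.16 Å at the end. The guess of 1.65 Å for C1-H5 at the saddle came out 0.04 Å too long. Co5-H5 runs from 1.46 Å at the start to 1.49 Å in the transition state and to 1.76 Å at the end. The guess for Co5-H5 at the saddle, 1.53 Å, ended up 0.04 Å too long. Co5-C1 is 2.05 Å at the start, 2.09 Å at the transition state and 2.21 Å at the end. At the transition state C4-C1 is 1.41 Å; it is 1.40 Å at the start and 1.51 Å at the end. Co5-C4 runs from 2.08 Å at the saddle point to 1.96 Å at the end. At the transition state the angle C4-Co5-H5 comes to 85°, and at the transition state the angle Co5-H5-C1 comes to 85°. At the start Co5-P3 is 2.23 Å, at the saddle point 2.20 Å, at the end 2.20 Å. The alkene starts turned across the bond from Co5 to H5 and has not fully lined up at the saddle point. On Co5, P3 starts opposite H5, and at the end it stands beside H5. At the end H5 and C1 are held by Co5 in an agostic contact, which the drawing does not show. Which carbon ends on cobalt was set by the drawing and not found by the calculation.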